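Take the step `CC1(C)C[CH:3]([S@:9](C)=[O:8])[CH2:1]1>>C[S:9][OH:8].CC1(C)C[CH:3]=[CH:1]1` and read the left side with me. You have a four-membered carbon ring. C3 in that ring carries S9, and S9 carries a methyl group and O8. C1 is the ring neighbour of C3: it holds H1 and is joined to the ring carbon with the two methyl groups. What has to change? On the right side the former H1 sits on O8, and S9 has left the ring, taking its methyl group and O8 along. So H1-O8 forms, H1-C1 breaks and C3-S9 breaks. C1-C3 rises to a double bond, S9-O8 drops to a single bond, and the four-membered ring stays closed.

The step drawn here, read from left to right, is a sulfoxide syn elimination.

Where do the structures come from? The saddle point and the minima on both sides were optimised at B3LYP-D3(BJ)/def2-SVP. Every other level here is a single point on those geometries. That leaves you three questions. How high is the barrier at each level? What is the reaction energy at each level? How far apart do the numbers lie from level to level?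

Here the level is B3LYP-D3(BJ)/def2-SVP in the gas phase, energies are told in electronic energy and a barrier is measured from the reactant at its lowest located minimum, save where something else is named. Start with the level of the geometry: the step has a 28.3 kcal/mol barrier at B3LYP-D3(BJ)/def2-SVP in the gas phase, in electronic energy, above the reactant at its lowest located minimum. The reaction itself comes with a 20.3 kcal/mol reaction energy at B3LYP-D3(BJ)/def2-SVP in the gas phase, in electronic energy, between the separate, relaxed molecules of the two sides.

Now take the dispersion term away, and you are at B3LYP/def2-SVP. The saddle point carries a 27.4 kcal/mol barrier at B3LYP/def2-SVP//B3LYP-D3(BJ)/def2-SVP in the gas phase, in electronic energy, above the reactant at its lowest located minimum. For the two sides you find a 12.8 kcal/mol reaction energy at B3LYP/def2-SVP//B3LYP-D3(BJ)/def2-SVP in the gas phase, in electronic energy, between the separate, relaxed molecules of the two sides. At B3LYP-D3(BJ)/def2-SVP, in electronic energy, the D3(BJ) dispersion term moves the barrier, counted from the reactant at its lowest located minimum, by 0.9 kcal/mol: the two values count as about the same.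

What happens when functional and basis set both change? Turn to PBE0-D3(BJ)/def2-TZVP. The saddle point now shows a 37.7 kcal/mol barrier at PBE0-D3(BJ)/def2-TZVP//B3LYP-D3(BJ)/def2-SVP in the gas phase, in electronic energy, above the reactant at its lowest located minimum. The reaction comes with a 30.4 kcal/mol reaction energy at PBE0-D3(BJ)/def2-TZVP//B3LYP-D3(BJ)/def2-SVP in the gas phase, in electronic energy, between the separate, relaxed molecules of the two sides. From B3LYP-D3(BJ)/def2-SVP to PBE0-D3(BJ)/def2-TZVP//B3LYP-D3(BJ)/def2-SVP the barrier, counted from the reactant at its lowest located minimum, rises by 9.4 kcal/mol; both barriers are in electronic energy in the gas phase.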